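A: The forecaster could see the two structures, the bonds that change, the level and the medium. It could see no number of the calculation.

B: So what lay in front of it?

A: This step: `COC[C:4]1([C:2](C)=O)[CH:8]=[CH:5][CH:1]=[CH:6]1>>COC[C:4]1=[CH:6][CH:1]=[CH:5][C@@H:8]1[C:2](C)=O`.

B: Read it for me, atom by atom.

A: The drawing shows a cyclopentadiene ring of five carbons. C4 is its saturated carbon. That atom bears the methoxymethyl group and the acetyl group, whose carbonyl carbon is C2. C8 and C6 are the two ring neighbours of C4. C2-C4 breaks and C2-C8 forms, which moves the acetyl group from C4 to C8. C8 keeps its hydrogen and becomes the new saturated ring carbon. In the ring, C4-C6 rises to a double bond and C5-C1 rises to a double bond, while C8-C5 drops to a single bond and C1-C6 drops to a single bond.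

B: Which class of reaction is that?

A: The step drawn here, read from left to right, is a [1,5]-sigmatropic shift of an acyl group around a cyclopentadiene ring.

B: What did the forecaster build on those structures?

A: The forecaster pictured C2 bridging the C4-C8 ring edge with partial bonds to both atoms. It argued that the carbonyl group should help, since the empty orbital on C2 could accept electron density from the diene. It reasoned that the acyl group should then migrate more easily than a plain alkyl group would. The forecaster concluded that this help should keep the barrier down.

B: And the shape of that bridge?

A: The forecaster expected a step running downhill, and it reasoned that this should pull the transition state toward the reactant side. It expected C2-C4 to be the shorter of the two partial bonds. The forecaster thought the bridge should stay close to symmetric, and it judged the position central.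

B: Start with the energy. How high is the climb?

A: The level is B3LYP-D3(BJ)/def2-TZVP//B3LYP-D3(BJ)/def2-SVP in the gas phase, the energies are given in free energy (harmonic, 1 M) and a barrier is counted from the minimum at the reactant end of the path, unless something else is named. The calculation gives a barrier that comes to 18.9 kcal/mol above the minimum at the reactant end of the path, in free energy (harmonic, 1 M) at B3LYP-D3(BJ)/def2-TZVP//B3LYP-D3(BJ)/def2-SVP in the gas phase. The blind forecast of 23.0 kcal/mol for the barrier in free energy (harmonic, 1 M) above the minimum at the reactant end of the path at B3LYP-D3(BJ)/def2-TZVP//B3LYP-D3(BJ)/def2-SVP in the gas phase came out 4.1 kcal/mol too high.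

B: And the balance of the whole step?

A: The step has a reaction energy that comes to -3.4 kcal/mol between the minima at the two ends of the path, in free energy (harmonic, 1 M) at B3LYP-D3(BJ)/def2-TZVP//B3LYP-D3(BJ)/def2-SVP in the gas phase.

B: Now the bridge itself, bond by bond.

A: The bond that breaks has a C2-C4 distance of 1.56 Å at the reactant end of the path. The optimised saddle point has a C2-C4 distance of 1.91 Å at the transition state. The forecast of 2.05 Å for C2-C4 came out 0.14 Å too long, which counts as a hit.

B: And the bond that forms?

A: The same structure has a C2-C8 distance of 1.91 Å. The forecast of 2.20 Å for C2-C8 came out 0.29 Å too long. The finished bond has a C2-C8 distance of 1.55 Å at the product end of the path.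

B: Set the two partial bonds side by side.

A: C2-C8 at the transition state, 1.91 Å, and C2-C4, 1.91 Å, are about the same.

B: Lengths alone leave one thing open. How far have the bonds come at that point?

A: The charges are IAO charges and the bond orders are of Wiberg's kind, in the IAO basis, at B3LYP-D3(BJ)/def2-SVP. The two partial bonds show C2-C8 with a bond order of 0.43 at the transition state and C2-C4 with a bond order of 0.43.

B: What does the ring do meanwhile?

A: Its bonds show C4-C6 with a bond order of 1.30 and C5-C1 with a bond order of 1.42, beside C8-C5 with a bond order of 1.35 and C1-C6 with a bond order of 1.45.

B: And the charges on the two ring carbons that trade the acetyl group?

A: The calculation has -0.04 e on C4 at the reactant end of the path and -0.02 e on C4 at the transition state. For the other ring carbon it has -0.15 e on C8 at the reactant end of the path and -0.16 e on C8 at the transition state.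

B: Put the progress of the two partial bonds in figures.

A: C2-C8 has made 44% of its change in bond order, and C2-C4 has made 54% of its change in bond order. The two forming and breaking bonds have made 49% of their change in bond order on average. Along the path the bonds change in one stage.

B: Where does that place the saddle point?

A: The blind forecast that the transition state would be central holds: this is a central transition state.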